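Both reacting carbons are joined to the same alkene carbon in the step `C=C([C:5](N)=[O:3])[CH:1](O)[OH:9]>>C=C([CH:5](N)[OH:3])[C:1](O)=[O:9]`: C5 is the carbonyl carbon of a primary amide, with the amino group and O3 on it, and C1 bears two hydroxyl groups and one hydrogen, H1. In this step a carbon-hydrogen bond forms, a hydrogen-oxygen bond forms, a carbon-hydrogen bond breaks, a hydrogen-oxygen bond breaks, a carbon-oxygen single bond becomes a double bond and a carbon-oxygen double bond becomes a single bond; the steps of its class, steps that start from one molecule, taken from two public data sets and computed anew, all share this pattern of bonds between the same elements. Membership goes by the changing bonds and by which of them share an atom, not by what else the molecule bears; the largest member has 10 non-hydrogen atoms.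

In the reactant, the diol carbon C1 holds H1 directly, and O9, one of its two oxygens, holds H9. The amide side offers C5 and O3 as the receiving atoms, and neither bears a hydrogen as drawn. H1 passes from C1 to C5: C1-H1 breaks and C5-H1 forms. H9 passes from O9 to O3: O9-H9 breaks and O3-H9 forms. C1-O9 rises to a double bond and C5-O3 drops to a single bond. C1 and C5 share no bond; each is joined to the central alkene carbon, which lies outside the reacting atoms. At the saddle point the reacting atoms C1, H1, C5, O3, H9 and O9 form a ring of six atoms. What is new in the product `C=C([C:1](=[O:9])O)[CH:5](N)[OH:3]` is a carboxylic acid at C1, whose remaining hydroxyl group stands beside the new double bond to O9, and at C5 a carbon bearing the amino group, the new hydroxyl group O3-H9 and H1.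

Gas phase, electronic energies, barriers from the minimum at the reactant end of the path; the geometries come from B3LYP-D3(BJ)/def2-SVP. Between B3LYP/def2-SVP and B3LYP-D3(BJ)/def2-SVP this step's barrier moves by -1.4 kcal/mol: from 58.2 kcal/mol to 56.8 kcal/mol. For that change the class's median is -0.5 kcal/mol over 80 steps computed alike; eight of ten lie between -1.2 kcal/mol and +0.1 kcal/mol; this step lies under the lower end of that span. In the median the class hardly moves, by -0.5 kcal/mol: what matters is the allowance; take the barrier at B3LYP/def2-SVP of a next step computed alike and add the median of its class; the barrier at B3LYP-D3(BJ)/def2-SVP should lie within 0.7 kcal/mol of that: the sum lay that near in eight of ten or more of the steps counted. For this step the sum of 58.2 kcal/mol and the median is 57.7 kcal/mol; the barrier at B3LYP-D3(BJ)/def2-SVP is 56.8 kcal/mol, 0.9 kcal/mol away, outside the allowance; without the median the distance is 1.4 kcal/mol. This step is itself among the 80 steps counted.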